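`[H]/[N:3]=[C:6](\C)[CH2:4][CH:8](O)[CH2:7]C`

A: Start with what sits on the reacting atoms. N3 is an imine nitrogen that carries a hydrogen of its own and is double-bonded to C6. C6 bears a methyl group and is joined to C4, a methylene group. C4 is joined to C8, which bears the hydroxyl group. Next to C8 stands C7, with a methyl group and H7 on it.

B: What is drawn on the other side of the arrow?

A: The whole step is `[H]/[N:3]=[C:6](\C)[CH2:4][CH:8](O)[CH2:7]C>>C/[CH:7]=[CH:8]/O.C[C:6]([NH2:3])=[CH2:4]`. Two molecules come out: one holds C7 and C8 with the hydroxyl group, the other holds C4, C6 and N3 with the methyl group on C6.

B: Which bonds have to change for that?

A: N3-H7 forms, while H7-C7 and C4-C8 break. C8-C7 rises to a double bond, C6-C4 rises to a double bond, and C6-N3 drops to a single bond. At the transition state the reacting atoms form a ring of six: N3, H7, C7, C8, C4 and C6.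

B: Suppose we had only these structures. What would a forecaster make of them?

A: The forecaster reasoned that the hydroxyl group on C8 would lower the cost of breaking C4-C8. It thought the oxygen lone pair should stabilise the fragment forming there. It expected the basic imine nitrogen to take up the hydrogen easily. The forecaster argued that a neutral open chain would still have to pay for breaking a carbon-carbon single bond, and that the oxygen and nitrogen would bring the barrier below that of the hydrocarbon case.

B: And the sequence and the shape of the event?

A: The forecaster expected N3-H7 to change before C4-C8 because the nitrogen should accept the hydrogen readily and the hydroxyl group should pay off only later. It pictured a central transition state. It expected one stage with one transition state and no intermediate.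

B: Then let us walk the path. What do the numbers mean?

A: A word on terms: unless something else is named, an energy here is an electronic energy at B3LYP-D3(BJ)/def2-SVP in the gas phase, and a barrier is counted from the minimum at the reactant end of the path. Also, by bond order is meant the Wiberg bond order in the IAO basis.

B: What is there to look at near the start of the stretch?

A: Watch the gap from N3 to H7 and the two bonds that must break. 1% into the stretch of the path in which the bonds change, the electronic energy at B3LYP-D3(BJ)/def2-SVP in the gas phase stands at 11.6 kcal/mol above the minimum at the reactant end of the path; N3-H7 is 1.89 Å long (bond order 0.05), H7-C7 is 1.10 Å long (0.89), C4-C8 is 1.65 Å long (0.92).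

B: Where does the saddle come, and what does the molecule look like there?

A: The transition state comes at 53% of the stretch of the path in which the bonds change. 53% into the stretch of the path in which the bonds change, the electronic energy at B3LYP-D3(BJ)/def2-SVP in the gas phase stands at 50.3 kcal/mol above the minimum at the reactant end of the path; N3-H7 is 1.23 Å long (bond order 0.54), H7-C7 is 1.48 Å long (0.37), C4-C8 is 2.10 Å long (0.45).

B: How high is that climb?

A: The climb comes out as a 50.3 kcal/mol barrier in electronic energy above the minimum at the reactant end of the path at B3LYP-D3(BJ)/def2-SVP in the gas phase. Beside it stands a 57.4 kcal/mol barrier in electronic energy above the minimum at the reactant end of the path at ωB97M-V/def2-TZVP//B3LYP-D3(BJ)/def2-SVP in the gas phase. The blind forecast of 48.0 kcal/mol for the barrier in electronic energy above the minimum at the reactant end of the path at B3LYP-D3(BJ)/def2-SVP in the gas phase lies 2.3 kcal/mol under the calculated value. On the place of the saddle, the blind forecast that the transition state would be central holds: judged by how far the bond changes have come, the transition state is central.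

B: Do the bonds change together or one after the other?

A: N3-H7 reaches half of its change at 51% of the stretch of the path in which the bonds change; H7-C7 reaches half of its change at 50% of that stretch; C4-C8 reaches half of its change at 52% of that stretch. As for their sequence, the blind forecast that N3-H7 would change before C4-C8 along the path stays open: the calculation does not settle it.

B: And how many stages does the path have?

A: The forecast that the path would run in one stage holds: the path runs in one stage.

B: What stands near the close of the stretch?

A: Look at the same three bonds once more. 99% into the stretch of the path in which the bonds change, the electronic energy at B3LYP-D3(BJ)/def2-SVP in the gas phase stands at 33.1 kcal/mol above the minimum at the reactant end of the path; N3-H7 is 1.02 Å long (bond order 0.87), H7-C7 is 2.05 Å long (0.04), C4-C8 is 2.53 Å long (0.06). At 99% of that stretch the path is not yet at its end: the energy there lies 13.5 kcal/mol above the minimum at the product end of the path. The calculation gives a reaction energy in electronic energy between the minima at the two ends of the path at B3LYP-D3(BJ)/def2-SVP in the gas phase that comes to 19.6 kcal/mol.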